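The question: how high is the barrier of the step `F/[C:6]([CH:1]=[CH2:2])=[CH:9]\COC/[CH:7]=[CH:8]/Cl>>F[C:6]1=[CH:1][CH2:2][C@H:8](Cl)[C@H:7]2COC[C@@H:9]12`, and how far does that number differ from level to level when the same structures are taken to other levels?

The bonds come first. Two new bonds have to be made, C2-C8 and C9-C7. No bond has to be broken outright; instead C2-C1, C6-C9 and C8-C7 each drops to a single bond, and C1-C6 rises to a double bond. The reactant holds a chain of four carbons with two double bonds, running C2, C1, C6, C9, with the fluorine on C6. A further double bond lies between C7 and C8, with the chlorine on C8. A tether of a methylene, an oxygen and a methylene links C9 to C7, so the closure between these two carbons makes a five-membered ring holding the oxygen. The closure between C2 and C8 makes a six-membered ring of C6, C1, C2, C8, C7 and C9, and the one double bond left in the product stands in that ring, between C1 and C6.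

The step drawn here, read from left to right, is an intramolecular Diels-Alder reaction.

The saddle point of this step and the minima on both sides were optimised at B3LYP-D3(BJ)/def2-SVP, and at the saddle point the ring fusion is cis. Every other level named below is a single point on those geometries. Several things stay open. How high is the barrier at the level of the geometry? What do the other levels give on the same structures? What reaction energy goes with each? And how large is the shift at each level?

Here the level is B3LYP-D3(BJ)/def2-SVP in the gas phase, energies are told in electronic energy and a barrier is measured from the reactant at its lowest located minimum, save where something else is named. Passing the saddle point costs the step a 24.3 kcal/mol barrier above the reactant at its lowest located minimum, in electronic energy at B3LYP-D3(BJ)/def2-SVP in the gas phase. The first single point yields a 30.9 kcal/mol barrier above the reactant at its lowest located minimum, in electronic energy at B3LYP/6-31G(d)//B3LYP-D3(BJ)/def2-SVP in the gas phase. The second yields a 26.4 kcal/mol barrier above the reactant at its lowest located minimum, in electronic energy at M06-2X/6-31G(d)//B3LYP-D3(BJ)/def2-SVP in the gas phase. The third comes to a 28.3 kcal/mol barrier above the reactant at its lowest located minimum, in electronic energy at ωB97X-D/def2-SVP//B3LYP-D3(BJ)/def2-SVP in the gas phase. The fourth comes to a 24.1 kcal/mol barrier above the reactant at its lowest located minimum, in electronic energy at PBE0-D3(BJ)/def2-TZVP//B3LYP-D3(BJ)/def2-SVP in the gas phase.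

Now the other end of the path, the product with its two rings. Between the two minima lies a reaction energy of -40.0 kcal/mol between the reactant and the product, each at its lowest located minimum, in electronic energy at B3LYP-D3(BJ)/def2-SVP in the gas phase. The first single point yields a reaction energy of -34.7 kcal/mol between the reactant and the product, each at its lowest located minimum, in electronic energy at B3LYP/6-31G(d)//B3LYP-D3(BJ)/def2-SVP in the gas phase. The second yields a reaction energy of -45.6 kcal/mol between the reactant and the product, each at its lowest located minimum, in electronic energy at M06-2X/6-31G(d)//B3LYP-D3(BJ)/def2-SVP in the gas phase. The third comes to a reaction energy of -47.7 kcal/mol between the reactant and the product, each at its lowest located minimum, in electronic energy at ωB97X-D/def2-SVP//B3LYP-D3(BJ)/def2-SVP in the gas phase. The fourth comes to a reaction energy of -45.8 kcal/mol between the reactant and the product, each at its lowest located minimum, in electronic energy at PBE0-D3(BJ)/def2-TZVP//B3LYP-D3(BJ)/def2-SVP in the gas phase.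

Last come the shifts against the level of the geometry, in the same order of levels. For the first single point, going from B3LYP-D3(BJ)/def2-SVP to B3LYP/6-31G(d)//B3LYP-D3(BJ)/def2-SVP, in electronic energy in the gas phase, raises the barrier, counted from the reactant at its lowest located minimum, by 6.6 kcal/mol. For the second, going from B3LYP-D3(BJ)/def2-SVP to M06-2X/6-31G(d)//B3LYP-D3(BJ)/def2-SVP, in electronic energy in the gas phase, raises the barrier, counted from the reactant at its lowest located minimum, by 2.1 kcal/mol. For the third, going from B3LYP-D3(BJ)/def2-SVP to ωB97X-D/def2-SVP//B3LYP-D3(BJ)/def2-SVP, in electronic energy in the gas phase, raises the barrier, counted from the reactant at its lowest located minimum, by 4.0 kcal/mol. And for the fourth, going from B3LYP-D3(BJ)/def2-SVP to PBE0-D3(BJ)/def2-TZVP//B3LYP-D3(BJ)/def2-SVP, in electronic energy in the gas phase, moves the barrier, counted from the reactant at its lowest located minimum, by 0.2 kcal/mol: the two values count as about the same.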